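`[H]/N=[C:5](\[C:2](=O)O)[C:8](=[O:6])[NH2:3]`

Start with the groups on the middle carbon of this small molecule. C5 carries an imine nitrogen with one hydrogen on it and has a carbonyl carbon on each side: C2 of a carboxylic acid and C8 of a primary amide, whose nitrogen is N3 and whose carbonyl oxygen is O6. The step as drawn is `[H]/N=[C:5](\[C:2](=O)O)[C:8](=[O:6])[NH2:3]>>O=[C:2](O)[NH2:3].N=[C:5]=[C:8]=[O:6]`. This step is classed by the bonds that change in it: a carbon-nitrogen bond forms, a carbon-carbon bond breaks, a carbon-nitrogen bond breaks and a carbon-carbon single bond becomes a double bond; the other members are steps that start from one molecule, taken from two public data sets and computed anew, that share this pattern. For the class it counts which bonds change and which of them share an atom, nothing else in the molecule; no member has more than 10 non-hydrogen atoms. The starting material is a chain of three carbons, with the acid at one end, the amide at the other and the imine in the middle. The amide nitrogen N3, with its two hydrogens, changes carbon: C8-N3 breaks and C2-N3 forms. C2-C5 breaks as well, and one molecule becomes two. C8-C5 rises to a double bond. The new bond on C2 makes the acid carbon the carbon of carbamic acid, `[NH2:3][C:2](=O)O`, bearing N3, its carbonyl oxygen and its hydroxyl group. The other product, `N=[C:5]=[C:8]=[O:6]`, is a cumulated chain in which C5 has double bonds to its nitrogen and to C8, and C8 has double bonds to C5 and O6. At the saddle point C2, C5, C8 and N3 form a ring of four atoms, and O6 lies outside it. Counted from the minimum at the reactant end of the path: electronic energies, gas phase, geometries from B3LYP-D3(BJ)/def2-SVP throughout. 77.8 kcal/mol at B3LYP-D3(BJ)/def2-SVP, 80.6 kcal/mol at ωB97M-V/def2-TZVP: this step's barrier moves by +2.8 kcal/mol between the two. Its class, 419 steps computed alike, has a median of +3.8 kcal/mol for that change, with eight of ten from +0.7 kcal/mol to +7.7 kcal/mol: this step lies inside that span. A median move of +3.8 kcal/mol is less than the scatter around it: the allowance counts for more than the median; for a next step of this class computed alike, add the class's median to its barrier at B3LYP-D3(BJ)/def2-SVP and allow 3.9 kcal/mol either way for the barrier at ωB97M-V/def2-TZVP: in the class itself that held for eight of ten or more of the steps. Left as it stands, this step's 77.8 kcal/mol at B3LYP-D3(BJ)/def2-SVP lies 2.8 kcal/mol from its barrier at ωB97M-V/def2-TZVP; the sum with the median, 81.6 kcal/mol, is 1.0 kcal/mol off, within the allowance. This step belongs to the 419 steps counted.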